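How does the azide in this molecule reach the pyridine nitrogen, and what does the barrier of that step come to?

Start with the drawing, `Clc1cccc(-c2cc[c:4]([N:3]=[N+:9]=[N-:7])[n:1]c2)c1>>Clc1cccc(-c2cc[c:4]3[n:3][n:9][n:7][n:1]3c2)c1`, and with what stands on the reacting atoms. As drawn, from left to right, this step is an azide-tetrazole ring closure.

C4 is a ring carbon of a pyridine, and it carries the azide group through N3. Its neighbour in the ring is the pyridine nitrogen N1, which has two ring bonds, one to C4 and one to a ring carbon bearing a hydrogen. That ring carbon is joined to the carbon that holds the chlorophenyl group, whose chlorine stands meta to the link between the two aryl rings. The azide is a chain of three nitrogens: N3 is bonded to C4, N9 in the middle carries a formal positive charge, and N7 at the end carries a formal negative charge.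

The bond that forms is N1-N7, between the pyridine nitrogen and the end of the azide chain. C4-N3 gains double-bond character. The product has a new five-membered ring of four nitrogens and one carbon, fused to the six-membered ring, with which it shares C4 and N1. N1 now bears three ring bonds, N7 is bonded to both N9 and N1, and the formal charges of the azide are gone from the drawing.

Barriers from the reactant at its lowest located minimum, in electronic energy, in the gas phase, on geometries optimised at B3LYP-D3(BJ)/def2-SVP. Between M06-2X/def2-TZVP and ωB97M-V/def2-TZVP this step's barrier moves by -3.5 kcal/mol: from 23.8 kcal/mol to 20.3 kcal/mol. Computed alike, 430 steps of its class show a median move of -3.4 kcal/mol; eight of ten are found in the span from -3.6 kcal/mol to -2.9 kcal/mol: this step lies inside that span. Take what M06-2X/def2-TZVP gives for the barrier of a next step computed alike, add the class's median, and the result estimates the ωB97M-V/def2-TZVP barrier within an allowance of 0.5 kcal/mol: for eight of ten or more of the counted steps the allowance was enough. Before anything is added, this step's two barriers stand 3.5 kcal/mol apart; the class's median added gives a sum of 20.4 kcal/mol, 0.1 kcal/mol away: within the allowance. This step is itself among the 430 steps counted.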